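Which bonds have to be made and broken, and between which labelled atoms, in the step `C[C:3](=[CH2:5])[C:1](c1cccc(Cl)c1)=[N+:9]=[N-:2]>>C[C:3]1=[C:1](c2cccc(Cl)c2)[N:9]=[N:2][CH2:5]1`?

As drawn, from left to right, this step is a 1,5-electrocyclisation of a vinyldiazo compound to a 3H-pyrazole.

The bond to be made is C5-N2, between the methylene end of the vinyl group and the terminal nitrogen of the diazo group. These two atoms are unbonded in the open-chain reactant `[CH2:5]=[C:3](C)[C:1](=[N+:9]=[N-:2])c1cccc(Cl)c1`, and the new bond closes a ring. The product `C[C:3]1=[C:1](c2cccc(Cl)c2)[N:9]=[N:2][CH2:5]1` contains a five-membered ring of three carbons and two nitrogens. Of bonds lost outright the drawing has none: every pair of atoms bonded in the reactant is still bonded in the product. What changes beyond the new bond is the placing of the double bonds. C3-C1, drawn single in the reactant, rises to a double bond. C5-C3, the vinyl double bond of the reactant, drops to a single bond, and C5 becomes the saturated carbon of the ring. The double bond between the diazo carbon and its inner nitrogen is drawn single in the product. In the reactant, N9 carries a formal positive charge and N2 a formal negative charge; the product is drawn with formal charges on neither. C1 bears an aryl ring with a chlorine in the meta position, C3 bears a methyl group, and C5 bears two hydrogens.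

Throughout this class one molecule becomes another; a single level serves throughout, B3LYP-D3(BJ)/def2-SVP in the gas phase, for geometries and harmonic frequencies too; both reaction energies are differences between the reactant and the product, each at its lowest located minimum, product side less reactant side; 298.15 K, every species an ideal gas at 1 atm. The electronic reaction energy of this step, -10.8 kcal/mol, becomes -8.9 kcal/mol in free energy: the correction amounts to +1.9 kcal/mol. +1.4 kcal/mol is the entropy term by itself: with the count of molecules unchanged, translation carries over and rotation nearly so; the rest of the correction, +0.5 kcal/mol, is zero-point energy and thermal enthalpy. Class aside, over 14,077 computed steps in which one molecule becomes another, none larger than 26 non-hydrogen atoms, the median correction is 0.0 kcal/mol, four in five from -1.7 kcal/mol to +2.8 kcal/mol; without a class to go by, the estimate is the electronic reaction energy itself, give or take 2.8 kcal/mol. The 97 steps counted for this class have their median correction at +1.8 kcal/mol, and four in five of the corrections lie between +1.0 kcal/mol and +2.4 kcal/mol; this step lies inside that range. The finer rule puts the reaction energy in free energy of a further step of the class at its electronic reaction energy plus 1.8 kcal/mol, margin 0.8 kcal/mol (how far that range reaches from its median); neither margin says how accurate a reaction energy is at this level: each measures the spread of the correction. This step by the coarser rule: -10.8 kcal/mol unchanged, against -8.9 kcal/mol from the calculation, a gap of 1.9 kcal/mol, inside that rule's margin of 2.8 kcal/mol. By the class's rule the estimate is -10.8 kcal/mol plus 1.8 kcal/mol, or -9.0 kcal/mol: a gap of 0.1 kcal/mol to the computed -8.9 kcal/mol, inside that rule's margin of 0.8 kcal/mol; the nearer estimate is the class's.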